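`C[C:6](C)(c1cc(F)cc(F)c1)[C:4](=[O:1])[N-:5][Cl:3]`

Note to self: read the drawing before touching any number. N5 carries the formal negative charge and also Cl3. Its neighbour C4 is the carbonyl carbon, double-bonded to O1 and single-bonded to C6. C6 carries two methyl groups and a phenyl ring with two fluorines. The step as drawn: `C[C:6](C)(c1cc(F)cc(F)c1)[C:4](=[O:1])[N-:5][Cl:3]>>C[C:6](C)(c1cc(F)cc(F)c1)[N:5]=[C:4]=[O:1].[Cl-:3]`. As drawn, from left to right, this step is a Hofmann rearrangement of an N-haloamide anion to an isocyanate and a halide ion. Reading across the arrow, C6-N5 forms, C6-C4 breaks and N5-Cl3 breaks. C4-N5 rises to a double bond. So C6 moves from C4 onto N5, and Cl3 goes off as a free anion.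

All of this passes over one saddle point, yet "the barrier" of that saddle point can be quoted as several correct numbers. Which kind of energy is meant? Where is the zero? What becomes of the height as each term comes in?

Convention for these notes: here the level is ωB97M-V/def2-TZVP//B3LYP-D3(BJ)/ma-def2-SVP (with p functions on hydrogen) in a conductor-like polarizable continuum model of water, energies are told in electronic energy and a barrier is measured from the reactant at its lowest located minimum, save where something else is named; the geometries were optimised in that medium too. The ladder begins with a barrier of 23.9 kcal/mol in electronic energy above the reactant at its lowest located minimum at ωB97M-V/def2-TZVP//B3LYP-D3(BJ)/ma-def2-SVP (with p functions on hydrogen) in a conductor-like polarizable continuum model of water.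

How high is the saddle point once the vibrations count? Zero-point energy is the next rung, and the calculation has a barrier of 22.0 kcal/mol in electronic energy with zero-point energy above the reactant at its lowest located minimum at ωB97M-V/def2-TZVP//B3LYP-D3(BJ)/ma-def2-SVP (with p functions on hydrogen) in a conductor-like polarizable continuum model of water. Enthalpy comes after that, with a barrier of 22.4 kcal/mol in enthalpy above the reactant at its lowest located minimum at ωB97M-V/def2-TZVP//B3LYP-D3(BJ)/ma-def2-SVP (with p functions on hydrogen) in a conductor-like polarizable continuum model of water. The next rung is free energy, where the harmonic treatment gives a barrier of 20.7 kcal/mol in free energy (harmonic, 1 atm) above the reactant at its lowest located minimum at ωB97M-V/def2-TZVP//B3LYP-D3(BJ)/ma-def2-SVP (with p functions on hydrogen) in a conductor-like polarizable continuum model of water. Read at the geometry level instead, the barrier, counted from the reactant at its lowest located minimum, falls by 3.2 kcal/mol when free energy (harmonic, 1 atm) takes the place of electronic energy at B3LYP-D3(BJ)/ma-def2-SVP (with p functions on hydrogen) in a conductor-like polarizable continuum model of water.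

Now the soft vibrations. The treatment of low modes after Grimme gives each vibration an entropy between that of a harmonic oscillator and that of a free rotor, closer to the rotor the softer the vibration, while zero-point energy and enthalpy stay harmonic. With that treatment the saddle point carries a barrier of 21.2 kcal/mol in free energy (low modes after Grimme, 1 atm) above the reactant at its lowest located minimum at ωB97M-V/def2-TZVP//B3LYP-D3(BJ)/ma-def2-SVP (with p functions on hydrogen) in a conductor-like polarizable continuum model of water.

The standard state is the last rung. Harmonic free energy on the other standard state comes to a barrier of 20.7 kcal/mol in free energy (harmonic, 1 M) above the reactant at its lowest located minimum at ωB97M-V/def2-TZVP//B3LYP-D3(BJ)/ma-def2-SVP (with p functions on hydrogen) in a conductor-like polarizable continuum model of water. The Grimme version on that standard state comes to a barrier of 21.2 kcal/mol in free energy (low modes after Grimme, 1 M) above the reactant at its lowest located minimum at ωB97M-V/def2-TZVP//B3LYP-D3(BJ)/ma-def2-SVP (with p functions on hydrogen) in a conductor-like polarizable continuum model of water.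

Where does the step lead? The step ends with a -41.0 kcal/mol reaction energy in electronic energy between the minima at the two ends of the path at ωB97M-V/def2-TZVP//B3LYP-D3(BJ)/ma-def2-SVP (with p functions on hydrogen) in a conductor-like polarizable continuum model of water. The geometry level gives a -48.6 kcal/mol reaction energy in electronic energy between the minima at the two ends of the path at B3LYP-D3(BJ)/ma-def2-SVP (with p functions on hydrogen) in a conductor-like polarizable continuum model of water.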